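Take the bonds first, and read them off this reaction: `CCC[C:13]1=[CH:1][CH:5]=[C:4](C)[CH2:3][CH2:11]1.[CH:2]#[CH:10]>>CCC[c:13]1[cH:1][cH:5][c:4](C)[cH:3][cH:11]1.[CH2:2]=[CH2:10]`. H3-C2 and H11-C10 form; H3-C3 and C11-H11 break. So both hydrogens leave neighbouring ring carbons, C3 and C11, and they go to the two carbons of the triple bond, H3 to C2 and H11 to C10. As drawn, C2-C10 goes from a triple to a double bond, and C3-C11 gains double-bond character. The six-membered ring of the reactant ends as a benzene ring carrying a propyl and a methyl group.

As drawn, from left to right, this step is a transfer of two hydrogens from a cyclohexadiene to an alkyne, drawn as one step.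

What do you ask next? How high is the saddle point between these two sides? And when somebody quotes you "the barrier", which number do they mean, given that one saddle point can carry several?

For that you need a convention. Here the level is ωB97M-V/def2-TZVP//B3LYP-D3(BJ)/def2-SVP in the gas phase, energies are told in electronic energy and a barrier is measured from the separated molecules, save where something else is named. Start with the bare electronic energy: the calculation gives a 33.7 kcal/mol barrier at ωB97M-V/def2-TZVP//B3LYP-D3(BJ)/def2-SVP in the gas phase, in electronic energy, above the separated molecules.

Now count the zero-point vibrations. Where does that put you? You arrive at a 30.9 kcal/mol barrier at ωB97M-V/def2-TZVP//B3LYP-D3(BJ)/def2-SVP in the gas phase, in electronic energy with zero-point energy, above the separated molecules.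

The enthalpy of activation is the heat taken up at constant pressure in bringing the separated reactants to the saddle point. For this step you get a 30.1 kcal/mol barrier at ωB97M-V/def2-TZVP//B3LYP-D3(BJ)/def2-SVP in the gas phase, in enthalpy, above the separated molecules.

And free energy? Here the calculation has a 40.4 kcal/mol barrier at ωB97M-V/def2-TZVP//B3LYP-D3(BJ)/def2-SVP in the gas phase, in free energy (harmonic, 1 atm), above the separated molecules.

Does the treatment of the low modes change the figure? Treat them after Grimme and you read a 40.9 kcal/mol barrier at ωB97M-V/def2-TZVP//B3LYP-D3(BJ)/def2-SVP in the gas phase, in free energy (low modes after Grimme, 1 atm), above the separated molecules.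

What remains is the standard state. With the harmonic modes, the change of standard state brings you to a 38.5 kcal/mol barrier at ωB97M-V/def2-TZVP//B3LYP-D3(BJ)/def2-SVP in the gas phase, in free energy (harmonic, 1 M), above the separated molecules. With the low modes after Grimme, the same change brings you to a 39.0 kcal/mol barrier at ωB97M-V/def2-TZVP//B3LYP-D3(BJ)/def2-SVP in the gas phase, in free energy (low modes after Grimme, 1 M), above the separated molecules.

Where does the step lead?

The step has a reaction energy of -47.9 kcal/mol at ωB97M-V/def2-TZVP//B3LYP-D3(BJ)/def2-SVP in the gas phase, in electronic energy, between the minima at the two ends of the path.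

It also has a reaction energy of -52.4 kcal/mol at B3LYP-D3(BJ)/def2-SVP in the gas phase, in electronic energy, between the minima at the two ends of the path.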